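The frontier orbitals open this case, for the step `CC[C:2]#[N+:3][N-:9]C.C1CC1[N:4]=[CH2:1]>>CC[C:2]1=[N:3][N:9](C)[CH2:1][N:4]1C1CC1`. Partner A is `CC[C:2]#[N+:3][N-:9]C`, which bears C2, N3 and N9, and partner B is `[CH2:1]=[N:4]C1CC1`, which bears C1 and N4. Partner A has the HOMO of partner A at -5.7 eV at B3LYP-D3(BJ)/def2-SVP and the LUMO of partner A at -0.2 eV at B3LYP-D3(BJ)/def2-SVP. Partner B has the HOMO of partner B at -6.6 eV at B3LYP-D3(BJ)/def2-SVP and the LUMO of partner B at -0.4 eV at B3LYP-D3(BJ)/def2-SVP. Two pairings of these orbitals are open, and the gap from the HOMO of partner A to the LUMO of partner B at B3LYP-D3(BJ)/def2-SVP, 5.3 eV, is smaller than the gap from the HOMO of partner B to the LUMO of partner A at B3LYP-D3(BJ)/def2-SVP, 6.3 eV.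

Now to the drawn structures. The ethyl group stands on C2, the methyl group on N9 and the cyclopropyl group on N4, while C1 is a methylene end. As drawn, from left to right, this step is a 1,3-dipolar cycloaddition of a nitrile imine to an imine. Two bonds form, C2-N4 and N9-C1, and they close a five-membered ring of C2, N3, N9, C1 and N4. In this ring C2 of partner A meets N4 of partner B, and N9 of partner A meets C1 of partner B. N4-C1 drops to a single bond. C2-N3 is drawn triple in partner A and double in the product.

Bond orders are Wiberg bond orders in the IAO basis and charges are IAO charges, at B3LYP-D3(BJ)/def2-SVP. Several questions are open at this stage. Do the two new bonds grow in step, or does one run ahead? Where between the two ends of the path does the saddle point lie? Does charge pass from one partner to the other on the way there?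

The optimised structure has lengths of 2.13 Å for C2-N4 and 2.46 Å for N9-C1 at the transition state. The new bonds carry a bond order of 0.26 for C2-N4 and a bond order of 0.19 for N9-C1. Among the bonds present from the outset, the calculation has a bond order of 2.06 for C2-N3, a bond order of 1.74 for N4-C1 and a bond order of 1.40 for N3-N9. In terms of progress, C2-N4 has made 24% of its change in bond order, and N9-C1 has made 17% of its change in bond order. The two forming bonds have made 21% of their change in bond order on average, and the transition state is early. As for the course of the path, the path runs in two stages through a single transition state, with no minimum between them, and along the path N9-C1 lags behind C2-N4. On the matter of charge, the saddle point carries a net charge of 0.00 e on partner A at the transition state and a net charge of 0.00 e on partner B at the transition state.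

How high is the climb to this point, and where does the step end? Unless something else is named, an energy here is an electronic energy at ωB97M-V/def2-TZVP on geometries from B3LYP-D3(BJ)/def2-SVP in the gas phase, and a barrier is counted from the complex of the two partners. The calculation gives an 8.6 kcal/mol barrier in electronic energy above the complex of the two partners at ωB97M-V/def2-TZVP//B3LYP-D3(BJ)/def2-SVP in the gas phase. The step closes with a reaction energy in electronic energy between the minima at the two ends of the path at ωB97M-V/def2-TZVP//B3LYP-D3(BJ)/def2-SVP in the gas phase that comes to -61.2 kcal/mol.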